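Look at `C[C:8]1=N[CH:5]=[N:6][C:2]1=O` and then at `C[C:8]1=N[CH:5]1[N:6]=[C:2]=O`, and start where the forecaster started. The forecaster pictured a five-membered ring that would contract to a three-membered one while the carbonyl carbon leaves the ring as part of an isocyanate group. You can read the bookkeeping off the drawn structures yourself. C8 carries the methyl group and is bonded to the carbonyl carbon C2. C5 is the ring carbon that stands between two nitrogens, and N6 links it to C2. In the product C2-C8 is lost, C8-C5 is a new bond, and N6 still joins C5 to C2, now outside the small ring.

What would such a change cost? The forecaster reasoned that one carbon-carbon bond would be traded for another, and that the new one would sit in a costly small ring with a carbon-nitrogen double bond in it. It thought that the methyl group would give no real help, and that the carbonyl group would not serve as an electron sink on the way. The forecaster expected the product to lie well above the conjugated starting ring. From that the forecaster concluded that the barrier should be very high, of the kind it associated with thermal contractions to such small rings.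

And the look of the saddle point? The forecaster argued that a product of high energy should pull the transition state toward itself. It expected C2-C8 to be stretched clearly beyond a normal single bond there, and it expected the C8-C5 contact to have come a good way in from the cross-ring separation of the starting ring. The forecaster judged the transition state to be late.

Now to the computed structure, geometry to begin with. The reacting atoms form a ring of four atoms at the saddle point, and along the path the bonds change in one stage. Where does the new bond stand? The optimised saddle point has C8-C5 measuring 1.80 Å at the transition state, on the way to C8-C5 measuring 1.45 Å at the product end of the path. The blind forecast of 1.90 Å for C8-C5 at the transition state is 0.10 Å longer than the calculated value and counts as a hit. Turn to the bond that opens. It begins as C2-C8 measuring 1.55 Å at the reactant end of the path, and the saddle point shows C2-C8 measuring 2.20 Å at the transition state. On this distance, the forecast of 2.05 Å for C2-C8 is 0.15 Å shorter than the calculated value and counts as a hit.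

How far have the bonds come in electronic terms? A word on definitions: bond orders are Wiberg bond orders in the IAO basis and charges are IAO charges, at B3LYP-D3(BJ)/def2-SVP. By that count C8-C5 has made 52% of its change in bond order at the transition state, and C2-C8 has made 74% of its change in bond order. You can add that on average the two forming and breaking bonds stand at 63% of their change in bond order. As for the position along the path, the blind forecast that the transition state would be late holds: this is a late transition state.

That leaves the height. You need the convention before any energy: the level is ωB97M-V/def2-TZVP//B3LYP-D3(BJ)/def2-SVP in the gas phase and the energies are given in electronic energy, unless something else is named; a barrier is counted from the minimum at the reactant end of the path. The product end lies at a reaction energy of 18.3 kcal/mol in electronic energy between the minima at the two ends of the path at ωB97M-V/def2-TZVP//B3LYP-D3(BJ)/def2-SVP in the gas phase. How high is the climb? In the calculation, keeping the structures of the saddle point and of the minima on both sides as B3LYP-D3(BJ)/def2-SVP gave them, the barrier in electronic energy above the minimum at the reactant end of the path in the gas phase is 68.2 kcal/mol at B3LYP-D3(BJ)/def2-SVP, 68.1 kcal/mol at M06-2X/def2-TZVP and 69.1 kcal/mol at ωB97M-V/def2-TZVP. For the barrier, then: the blind forecast of 48.0 kcal/mol for the barrier in electronic energy above the minimum at the reactant end of the path at ωB97M-V/def2-TZVP//B3LYP-D3(BJ)/def2-SVP in the gas phase lies 21.1 kcal/mol under the calculated value.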